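How high is the barrier for `CC[C:5](C)=[C:6]=O.O=[C:2]=[CH:8]Br>>CC[C@:5]1(C)[C:6](=O)[C@@H:8](Br)[C:2]1=O`, and how far does that number shift from one calculation to another on the same saddle point?

Start with the bonds. Two bonds have to be made: C5-C2 forms and C6-C8 forms. None has to break outright: C5-C6 drops to a single bond and C8-C2 drops to a single bond.

Now read the partners. Both are ketenes, each a chain of three atoms, carbon, carbon, oxygen, joined by two double bonds. In `CC[C:5](C)=[C:6]=O` the outer carbon C5 carries an ethyl and a methyl group, and C6 is the central carbon, bonded to oxygen. In `O=[C:2]=[CH:8]Br` the outer carbon C8 carries bromine and a hydrogen, and C2 is the central carbon, bonded to oxygen. Look at how the labels pair up. Each new bond joins the outer carbon of one partner to the central carbon of the other: C5 meets C2, and C8 meets C6.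

Then count the bonds at each atom. C5 starts with a double bond to C6 and single bonds to its two alkyl groups; in `CC[C@:5]1(C)[C:6](=O)[C@@H:8](Br)[C:2]1=O` it has four single bonds, to C6, C2, the ethyl group and the methyl group. C8 ends with four single bonds too: to C6, C2, bromine and hydrogen. C6 and C2 each keep their double bond to oxygen and end up as ketone carbons, each flanked by C5 and C8. The product as drawn is a four-membered ring of carbon atoms with two ketone groups across the ring from each other. Nothing leaves: every atom of the two partners stands in the product.

Energies are electronic, at B3LYP-D3(BJ)/def2-SVP; the barrier is counted from the complex of the two partners; each number in a solvent rests on single points at the gas-phase geometries and is set against the gas phase; 0.5 kcal/mol or less counts as about the same. For this step the calculation gives a barrier of 12.5 kcal/mol in the gas phase. C5 and C8 are the two stereocentres of the product as drawn. With the conductor-like model, acetonitrile lowers the barrier by 8.7 kcal/mol; toluene lowers it by 4.6 kcal/mol. With SMD, acetonitrile lowers the barrier by 9.4 kcal/mol; toluene lowers it by 4.4 kcal/mol. The two continuum models part most for acetonitrile: SMD gives a barrier 0.7 kcal/mol lower than the conductor-like model. By charge is meant the IAO charge. The labelled atoms are C5, the carbon bearing the ethyl and methyl groups, C6 and C2, the two carbons bearing oxygen, and C8, the carbon bearing bromine; at them C5-C2 forms, C6-C8 forms, C5-C6 drops to a single bond and C8-C2 drops to a single bond. Signs aside, the labelled atoms bear about as much charge at the transition state as at the reactant end of the path. Take 100 steps computed alike whose labelled atoms bear about as much charge, signs aside, at the transition state: acetonitrile in the conductor-like model lowers the barrier in 51 of them, leaves it about the same in 33 and raises it in 16; this step is among the 51 with the lower barrier; in SMD acetonitrile lowers this step's barrier.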